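`CC(C)(C)[C:9]#[N+:8][CH2-:7].N#C[C:2]#[C:6]C#N`

What happens to this ring closure when the group on C9 is changed?

The one position that varies is the group on C9, and five groups are tried there: tert-butyl in `[CH2-][N+]#CC(C)(C)C`, ethyl in `[CH2-][N+]#CCC`, 4-methoxyphenyl in `[CH2-][N+]#Cc1ccc(OC)cc1`, phenyl in `[CH2-][N+]#Cc1ccccc1` and 4-nitrophenyl in `[CH2-][N+]#Cc1ccc([N+](=O)[O-])cc1`. The partner is the same every time, `N#CC#CC#N`, an alkyne with a cyano group on each end.

Let us start with what all five share, using the tert-butyl case: `CC(C)(C)[C:9]#[N+:8][CH2-:7].N#C[C:2]#[C:6]C#N>>CC(C)(C)[C:9]1=[N:8][CH2:7][C:6](C#N)=[C:2]1C#N`. As drawn, C9 is triply bonded to N8, N8 carries a positive charge, and the methylene end C7 carries a negative charge. Two bonds form: C9-C2 and C7-C6. The product `CC(C)(C)[C:9]1=[N:8][CH2:7][C:6](C#N)=[C:2]1C#N` has a ring of five atoms, made up of C9, N8, C7, C6 and C2.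

Now look at where the change sits. The varied group is bonded directly to C9, one of the four carbons that take a new bond. The members fall into two groups as drawn. Tert-butyl and ethyl join C9 through a saturated carbon, while the other three join it through a carbon of a benzene ring. Within that second group, the methoxy and nitro groups stand on the ring position opposite C9, and phenyl has neither.

So there are two questions to settle: how high is each barrier, and which other quantity changes along with it?

First, the ground rules for the energies: the level is ωB97M-V/def2-TZVP//B3LYP-D3(BJ)/def2-SVP in the gas phase and the energies are given in electronic energy, unless something else is named; a barrier is counted from the complex of the two partners. Start with the two saturated groups: the barrier in electronic energy above the complex of the two partners at ωB97M-V/def2-TZVP//B3LYP-D3(BJ)/def2-SVP in the gas phase for the tert-butyl member, 0.5 kcal/mol, and that for the ethyl member, 0.4 kcal/mol, are about the same. Moving to the benzene rings, the barrier in electronic energy above the complex of the two partners at ωB97M-V/def2-TZVP//B3LYP-D3(BJ)/def2-SVP in the gas phase for the 4-methoxyphenyl member, 1.0 kcal/mol, and that for the phenyl member, 1.4 kcal/mol, are about the same. The last group brings a barrier for the 4-nitrophenyl member of 2.4 kcal/mol in electronic energy above the complex of the two partners at ωB97M-V/def2-TZVP//B3LYP-D3(BJ)/def2-SVP in the gas phase. Across all five, the calculation finds a range of 2.0 kcal/mol between the lowest and the highest value of the barrier in electronic energy above the complex of the two partners at ωB97M-V/def2-TZVP//B3LYP-D3(BJ)/def2-SVP in the gas phase in the series.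

Take one other quantity at a time, beginning with the reaction energy, the energy of forming the ring. In rising order of the reaction energy in electronic energy between the minima at the two ends of the path at ωB97M-V/def2-TZVP//B3LYP-D3(BJ)/def2-SVP in the gas phase: the ethyl member, -98.6 kcal/mol; the tert-butyl member, -97.2 kcal/mol; the 4-nitrophenyl member, -95.4 kcal/mol, and the phenyl member, -95.4 kcal/mol, and the 4-methoxyphenyl member, -95.1 kcal/mol, about the same.

Next comes a length at the transition state. How long is C7-C6 in each member? In rising order of the length of C7-C6 at the transition state: the 4-nitrophenyl member, 2.54 Å, and the phenyl member, 2.55 Å, and the 4-methoxyphenyl member, 2.57 Å, about the same; the tert-butyl member, 2.63 Å; the ethyl member, 2.70 Å. Now set the two forming bonds of the ethyl member side by side: C9-C2 at the transition state of the ethyl member, 2.47 Å, is shorter than C7-C6, 2.70 Å. Here is the same pair in the phenyl member: C9-C2 at the transition state of the phenyl member, 2.51 Å, is shorter than C7-C6, 2.55 Å.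

Lengths are only part of the picture, and bond orders and charges need a convention as well: bond orders are Wiberg bond orders in the IAO basis and charges are IAO charges, at B3LYP-D3(BJ)/def2-SVP. Where on the path does the saddle point stand? The transition state is early in all five members.

Do the two new bonds change evenly? In the ethyl member, the calculation has a synchronicity of 0.96 at the transition state of the ethyl member, and at the transition state of the ethyl member, C9-C2 and C7-C6 are about equally far along.

What about the charge on the methylene end? The saddle points carry a charge of -0.25 e on C7 at the transition state of the tert-butyl member, a charge of -0.26 e on C7 at the transition state of the ethyl member and a charge of -0.23 e on C7 at the transition state of the 4-methoxyphenyl member. The two remaining members carry a charge of -0.23 e on C7 at the transition state of the phenyl member and a charge of -0.22 e on C7 at the transition state of the 4-nitrophenyl member.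

Finally, how far have the forming bonds come in each member? On average the two forming bonds stand at 10% of their change in bond order at the transition state of the tert-butyl member, and on average the two forming bonds stand at 9% of their change in bond order at the transition state of the ethyl member. Among the benzene rings, on average the two forming bonds stand at 11% of their change in bond order at the transition state of the 4-methoxyphenyl member, and on average the two forming bonds stand at 13% of their change in bond order at the transition state of the phenyl member. For the nitro compound, on average the two forming bonds stand at 14% of their change in bond order at the transition state of the 4-nitrophenyl member.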